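`[CH:5]#[N+:1][NH-:2].CCOC(=O)/[CH:7]=[CH:6]/C>>CCOC(=O)[C@@H:7]1[NH:2][N:1]=[CH:5][C@H:6]1C`

`[CH:5]#[N+:1][NH-:2].C/[CH:6]=[CH:7]/C>>C[C@@H:6]1[CH:5]=[N:1][NH:2][C@H:7]1C`

Each of the two reactions drawn here, read from left to right, is a 1,3-dipolar cycloaddition of a nitrile imine to an alkene.

Common to the ethoxycarbonyl member and the methyl member is the nitrile imine, a chain of three atoms: C5 carries one hydrogen and is triply bonded to N1, which bears a formal positive charge, and N2, singly bonded to N1, carries one hydrogen and a formal negative charge. Common too is the alkene carbon C6, which bears a methyl group and is doubly bonded to C7, with the substituents on C6 and C7 trans across the double bond. In both members two new bonds form: C5-C6 joins the carbon end of the nitrile imine to C6, and N2-C7 joins its nitrogen end to C7. In the same step C6-C7 drops to a single bond and C5-N1 goes from a triple to a double bond; no link between the labelled atoms is lost. The one group that is changed stands on C7, an atom that gains a bond: the ethoxycarbonyl member carries an ethyl ester there, attached through its carbonyl carbon, and the methyl member carries a methyl group. Each product is a neutral ring of five atoms, in the sequence C5, C6, C7, N2, N1, with a double bond C5-N1, a hydrogen on N2 and a methyl group on C6. On C7 the product of the ethoxycarbonyl member holds the ester group, and that of the methyl member a second methyl group.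

Every barrier below is an electronic energy at B3LYP-D3(BJ)/def2-SVP; the geometries come from the gas phase for both media; at 1.0 kcal/mol or less a gap counts as too close to call; either member's barrier starts from the separated molecules. In the gas phase, the ethoxycarbonyl member has a barrier of 2.3 kcal/mol and the methyl member one of 6.6 kcal/mol; between the two lies a gap of 4.3 kcal/mol, the ethoxycarbonyl member being the lower. In a conductor-like polarizable continuum model of acetonitrile the calculation gives 3.6 kcal/mol for the ethoxycarbonyl member and 9.4 kcal/mol for the methyl member, a gap of 5.8 kcal/mol with the ethoxycarbonyl member as the lower. Going from the gas phase to the conductor-like model of acetonitrile, the barrier of the ethoxycarbonyl member moves by +1.3 kcal/mol, that of the methyl member by +2.8 kcal/mol; the gap, the methyl member's barrier less the ethoxycarbonyl member's, goes from +4.3 kcal/mol to +5.8 kcal/mol: a move of 1.5 kcal/mol. For the 52 pairs counted in this class, which 65 reactions make up, 2.4 kcal/mol is the median size of a barrier's move and 0.4 kcal/mol that of a gap's; eight of ten gaps move by 1.1 kcal/mol or less; of the 33 pairs whose gap is called in the gas phase, the order is kept in the conductor-like model of acetonitrile by 31, turned round by none and too close to call for 2; the count holds this pair too. Should a further pair of this class come up, carry the gap over from the gas phase to the conductor-like model of acetonitrile unchanged and allow 1.1 kcal/mol, which covers eight cases of ten; a barrier by itself moves by 2.4 kcal/mol in the median, at least twice as far as a gap (0.4 kcal/mol); these numbers are on the change of medium alone, not on how true the continuum model is. For this pair the gap's move is 1.5 kcal/mol: beyond the 1.1 kcal/mol of eight in ten; the ethoxycarbonyl member has the lower barrier in the gas phase and in the conductor-like model of acetonitrile alike: the order holds.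

How often such an estimate holds was counted on some computed cases of the class; for further cases it may hold less often.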